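Start with the bonds that have to be made and broken in `COC[N:6]=[N+:9]=[N-:8].c1cc(C[C:4]#[CH:2])co1>>COC[n:6]1[n:9][n:8][cH:2][c:4]1Cc1ccoc1`. As drawn, from left to right, this step is a 1,3-dipolar cycloaddition of an azide to an alkyne. What do you have to make? Two bonds form, N6-C4 and N8-C2, each joining a nitrogen of the azide to a carbon of the alkyne. And what do you have to break? None of the drawn bonds breaks: N9-N8, a double bond in the azide, and C4-C2, the triple bond of the alkyne, both end as bonds of the product's ring. What sits at these atoms? The azide is a chain of three nitrogens: N6 carries a methylene bonded to a methoxy oxygen, N9 in the middle has the formal positive charge, and N8 at the end has the formal negative charge. In the alkyne, C2 is the terminal carbon and bears a hydrogen, while C4 carries a methylene linked to a furan ring at a ring carbon that is not bonded to the oxygen. What do you get? A triazole, a five-membered ring of three nitrogens and two carbons, with the methoxymethyl group and the furylmethyl group on neighbouring ring atoms. One level serves throughout, B3LYP-D3(BJ)/def2-SVP, and the energies are electronic; nothing was optimised in a solvent model: the gas-phase geometries are kept, and the energy in such a model is computed on them as they are; barriers are heights above the separated molecules. This step's barrier stands at 11.5 kcal/mol in the gas phase and at 12.7 kcal/mol in a conductor-like polarizable continuum model of toluene: a change of +1.2 kcal/mol. In the class as counted, 486 steps, the median of the shifts is +1.1 kcal/mol, and +0.6 kcal/mol to +1.7 kcal/mol is the span of eight in ten; this step belongs to those counted and lies within that span. If a further step of this class is in question, the class's rule gives that step's barrier in the conductor-like model of toluene as the one in the gas phase plus 1.1 kcal/mol, plus or minus 0.6 kcal/mol, the span's greatest distance from the median; the margin is as wide as the shift scatters in the class and says nothing of a model's accuracy; at 0.6 kcal/mol the margin is over half of the median's 1.1 kcal/mol: the rule says which way the barrier shifts rather than how far. With this step's own numbers the rule reads 11.5 kcal/mol plus 1.1 kcal/mol, or 12.6 kcal/mol, beside 12.7 kcal/mol computed in the conductor-like model of toluene, and that leaves 0.1 kcal/mol, inside the margin; the barrier in the gas phase, left as it is, lies 1.2 kcal/mol from the value computed in the conductor-like model of toluene.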